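The problem: a hydrogen shifts within one molecule, `N/[C:9](=[N:8]/[C:5]#[CH:7])[CH3:1]>>N[C:9]([N:8]=[C:5]=[CH2:7])=[CH2:1]`. How high is the barrier, and how long are C7-H1 and C1-H1 at the transition state? On the convention of the answer: what follows is electronic energy at B3LYP-D3/TZVP in the gas phase wherever nothing else is named, with each barrier counted from the reactant as the data set optimised it on its own. The energies are the RGD1 data set's own, at B3LYP-D3/TZVP; the set assigned the saddle point to this reaction with a trained classifier and reports no path followed from it at a DFT level; bond orders and charges are ours, at B3LYP-D3(BJ)/def2-SVP on the data set's geometries.

Which bonds change? The reactant `[CH:7]#[C:5]/[N:8]=[C:9](\[CH3:1])N` carries a methyl group at C1 and an amino group, both on C9. C9 is doubly bonded to N8, and N8 holds an ethynyl group made of C5 and the terminal carbon C7. In the product `[CH2:7]=[C:5]=[N:8][C:9](=[CH2:1])N` the former H1 sits on C7. Thus C1-H1 breaks and C7-H1 forms. Between the two drawings C1-C9 rises to a double bond, C9-N8 drops to a single bond, N8-C5 rises to a double bond, and the triple bond C5-C7 is drawn double in the product.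

What kind of transition state is this? Counting H1, C1, C9, N8, C5 and C7 gives a ring of six reacting atoms, with the hydrogen held between two carbons.

How high should the barrier be? The forecaster reasoned that the amino group on C9 would support the growing double bond at C1-C9 and would ease the loosening of C1-H1. The forecaster argued that the linear alkyne would have to bend at its terminal carbon to take up the hydrogen inside such a ring. It reasoned that the lone pair on nitrogen would give no help, since the transfer would run from carbon to carbon. The forecaster judged that a shift from a plain methyl group onto an alkyne should be demanding.

For this case the calculation gives a barrier of 50.6 kcal/mol in electronic energy at B3LYP-D3/TZVP in the gas phase (above the reactant as the data set optimised it on its own). On the height of the barrier, the blind forecast of 38.0 kcal/mol for the barrier in electronic energy at B3LYP-D3/TZVP in the gas phase (above the reactant as the data set optimised it on its own) came out 12.6 kcal/mol too low.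

What do the two sides look like in energy? The calculation gives a reaction energy of 1.4 kcal/mol in electronic energy at B3LYP-D3/TZVP in the gas phase (between the molecules of the two sides, each as the data set optimised it on its own). For the back reaction it gives a 49.3 kcal/mol reverse barrier in electronic energy at B3LYP-D3/TZVP in the gas phase (above the product as the data set optimised it on its own).

Where does the hydrogen sit at the saddle point? The forecaster expected a small energy change between the two sides. From this the forecaster inferred that the hydrogen would be shared about equally between C1 and C7, with a slight lean toward the product because the receiving carbon should have to rehybridise. It guessed the breaking bond to be the shorter of the two contacts.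

The optimised saddle point shows C7-H1 at 1.33 Å and C1-H1 at 1.62 Å at the transition state. For the forming bond, the forecast of 1.50 Å for C7-H1 came out 0.17 Å too long. For the breaking bond, the forecast of 1.38 Å for C1-H1 came out 0.24 Å too short.

How far have the bonds changed in bond order? A word on the scheme: charges are IAO charges and bond orders are Wiberg bond orders in the IAO basis, at B3LYP-D3(BJ)/def2-SVP on the data set's geometries. On the two bonds to hydrogen: C7-H1 has made 55% of its change in bond order at the transition state, and C1-H1 has made 61% of its change in bond order. The heavy-atom frame shows a C1-C9 bond order of 1.33, a C9-N8 bond order of 1.25 and an N8-C5 bond order of 1.58. The former triple bond has a C5-C7 bond order of 2.15.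

In short: a barrier of 50.6 kcal/mol in electronic energy at B3LYP-D3/TZVP in the gas phase (above the reactant as the data set optimised it on its own); C7-H1 at 1.33 Å and C1-H1 at 1.62 Å at the transition state.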